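`CC(C)[C:3]1=[CH:5][CH2:2][C:9]1=O`

Which bonds have to be made and broken among C9, C2, C3 and C5 in `CC(C)[C:3]1=[CH:5][CH2:2][C:9]1=O>>CC(C)[C:3]([CH:5]=[CH2:2])=[C:9]=O`, and how far does the barrier of this step shift from one kind of calculation to another?

The step drawn here, read from left to right, is an electrocyclic ring opening of a cyclobutenone to a vinylketene.

Take the one bond that is broken outright. C9-C2 breaks. In the reactant it is a ring bond, joining the carbonyl carbon C9 to the methylene carbon C2. Nothing is made between atoms that were apart: the three other changes lie on bonds already drawn. C9-C3 rises to a double bond. C5-C2 rises to a double bond. C3-C5 drops to a single bond.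

Now look at what sits at each of these atoms in the reactant, `CC(C)[C:3]1=[CH:5][CH2:2][C:9]1=O`. Its ring has four members, C3, C5, C2 and C9, and the one carbon-carbon double bond of the ring joins C3 to C5. C3 carries the isopropyl group and is bonded to C9. C5 carries one hydrogen, C2 carries two, and C9 carries the oxygen of the carbonyl group.

The product, `[CH2:2]=[CH:5][C:3](=[C:9]=O)C(C)C`, is an open chain. New in it are the double bond between C3 and C9, which gives C9 a double bond on each side, and the terminal double bond between C5 and C2. C3 now bears the isopropyl group, C5 and its double bond to C9, and C2 is a methylene end.

Electronic energies in the gas phase, barriers from the reactant at its lowest located minimum; both levels on geometries from B3LYP-D3(BJ)/def2-SVP.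

At M06-2X/def2-TZVP this step's barrier is 29.7 kcal/mol, at ωB97M-V/def2-TZVP 30.2 kcal/mol: a move by +0.5 kcal/mol.

The class's own record, 578 steps computed alike: a median move of +0.8 kcal/mol, eight of ten from +0.4 kcal/mol to +1.2 kcal/mol: this step lies inside that span.

For a next step of this class computed alike: add the class's median to the barrier at M06-2X/def2-TZVP and allow for 0.4 kcal/mol: so near the sum came to the barrier at ωB97M-V/def2-TZVP in eight of ten or more of these steps.

Held against this step: the sum, 30.5 kcal/mol, lies 0.3 kcal/mol from the barrier at ωB97M-V/def2-TZVP, 30.2 kcal/mol: inside the allowance.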